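Student: Which bonds change when this beta-lactone comes apart, and what should I carry over to a further step of its kind?

Tutor: Begin with the groups, read from the drawing: `C[C:7]1(C)[C:2](=O)[O:6][C@@H:9]1c1ccccc1Cl>>C[C:7](C)=[CH:9]c1ccccc1Cl.O=[C:2]=[O:6]`. As drawn, from left to right, this step is a loss of carbon dioxide from a beta-lactone ([2+2] cycloreversion to an alkene). On the reactant side, C7 carries two methyl groups and is bonded to C2 and C9. C2 is the carbonyl carbon of the lactone, and it bears the carbonyl oxygen and the ring oxygen O6. C9 carries O6, one hydrogen and a phenyl ring with a chlorine on the carbon adjacent to the point of attachment, and it is drawn with a defined configuration. These links close a ring of four atoms. The product side has two molecules. One is the alkene, with the two methyl groups at its C7 end and the hydrogen and the chlorophenyl group at its C9 end. The other is carbon dioxide, made up of C2, O6 and the former carbonyl oxygen. Two bonds break: C7-C2 and C9-O6. C7-C9 rises to a double bond. O6-C2 rises to a double bond as well. C9 carries no defined configuration in the alkene. The energies are electronic, in the gas phase; the two levels differ in how the energy is computed, not in the structures: the geometries are those of B3LYP-D3(BJ)/def2-SVP; reaction energies are differences between the separate, relaxed molecules of the two sides. This step's reaction energy reads -9.4 kcal/mol at M06-2X/def2-TZVP and -7.3 kcal/mol at ωB97M-V/def2-TZVP, a shift of +2.1 kcal/mol. Over 172 counted steps of this class, the shift has a median of +1.9 kcal/mol, eight of ten from +1.2 kcal/mol to +2.3 kcal/mol; this step, one of those counted, lies inside that span. On a further step of the class, its reaction energy at M06-2X/def2-TZVP plus 1.9 kcal/mol stands for the one at ωB97M-V/def2-TZVP, give or take 0.7 kcal/mol, that span's farthest reach from its median; it is the shift's spread that the margin measures: how near either level comes to the true value is another matter. Applied to this step, the rule turns -9.4 kcal/mol into -7.5 kcal/mol (plus 1.9 kcal/mol); the value computed at ωB97M-V/def2-TZVP is -7.3 kcal/mol, 0.2 kcal/mol away, inside the margin.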